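All right, let us put the step on the board: `C[C:8]1=[CH:9][C@H:1]2[O:2][C:4](=O)[C@:7]1(C(F)(F)F)[CH:10]=[CH:5]2>>O=[C:4]=[O:2].C[c:8]1[c:7](C(F)(F)F)[cH:10][cH:5][cH:1][cH:9]1`.

Two bonds have to break, C7-C4 and C1-O2. C7 carries the trifluoromethyl group and C8 carries the methyl group. O2-C4 rises to a double bond, and C4 leaves with both of its oxygens as `O=C=O`. The carbons that remain make up `Cc1ccccc1C(F)(F)F`.

The step drawn here, read from left to right, is a retro-Diels-Alder loss of carbon dioxide from the bicyclic adduct of a 2-pyrone and an alkyne.

How high is the saddle point between these structures? When we say "the barrier", which number do we mean, and how far does that number move with the kind of energy, the method and the surrounding medium?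

Before we write anything down, we fix the convention: barriers are counted from the reactant at its lowest located minimum; unless something else is named they are given in electronic energy, in the gas phase, at ωB97M-V/def2-TZVP//B3LYP-D3(BJ)/def2-SVP. On that footing the calculation gives a barrier in electronic energy above the reactant at its lowest located minimum at ωB97M-V/def2-TZVP//B3LYP-D3(BJ)/def2-SVP in the gas phase that comes to 19.0 kcal/mol.

We start a column with this bare value and write beside it a barrier in electronic energy with zero-point energy above the reactant at its lowest located minimum at ωB97M-V/def2-TZVP//B3LYP-D3(BJ)/def2-SVP in the gas phase that comes to 17.4 kcal/mol. The next line carries a barrier in enthalpy above the reactant at its lowest located minimum at ωB97M-V/def2-TZVP//B3LYP-D3(BJ)/def2-SVP in the gas phase that comes to 17.5 kcal/mol. Then comes a barrier in free energy (harmonic, 1 atm) above the reactant at its lowest located minimum at ωB97M-V/def2-TZVP//B3LYP-D3(BJ)/def2-SVP in the gas phase that comes to 17.1 kcal/mol.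

The treatment of low modes after Grimme places each vibration's entropy between that of a harmonic oscillator and that of a free rotor, with softer vibrations lying closer to the rotor, while zero-point energy and enthalpy stay harmonic. With that treatment our column carries a barrier in free energy (low modes after Grimme, 1 atm) above the reactant at its lowest located minimum at ωB97M-V/def2-TZVP//B3LYP-D3(BJ)/def2-SVP in the gas phase that comes to 17.2 kcal/mol.

Now we change the standard state, and the harmonic entry becomes a barrier in free energy (harmonic, 1 M) above the reactant at its lowest located minimum at ωB97M-V/def2-TZVP//B3LYP-D3(BJ)/def2-SVP in the gas phase that comes to 17.1 kcal/mol. Its partner in the column is a barrier in free energy (low modes after Grimme, 1 M) above the reactant at its lowest located minimum at ωB97M-V/def2-TZVP//B3LYP-D3(BJ)/def2-SVP in the gas phase that comes to 17.2 kcal/mol.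

Next we keep the structures in place and change only the method used on them. Side by side, the barrier in electronic energy above the reactant at its lowest located minimum in the gas phase, always with the saddle point and the minima on both sides as optimised at B3LYP-D3(BJ)/def2-SVP, comes to 14.2 kcal/mol at B3LYP-D3(BJ)/def2-SVP, 19.4 kcal/mol at M06-2X/def2-TZVP, 17.9 kcal/mol at PBE0-D3(BJ)/def2-SVP, 16.8 kcal/mol at PBE0-D3(BJ)/def2-TZVP and 19.0 kcal/mol at ωB97M-V/def2-TZVP.

We can also write each of these as a difference from the method that produced the geometries. Set against B3LYP-D3(BJ)/def2-SVP, M06-2X/def2-TZVP//B3LYP-D3(BJ)/def2-SVP raises the barrier, counted from the reactant at its lowest located minimum, by 5.2 kcal/mol, both in electronic energy in the gas phase. Our next line reads across in the same way: set against B3LYP-D3(BJ)/def2-SVP, PBE0-D3(BJ)/def2-SVP//B3LYP-D3(BJ)/def2-SVP raises the barrier, counted from the reactant at its lowest located minimum, by 3.7 kcal/mol, both in electronic energy in the gas phase. The third line completes the set: set against B3LYP-D3(BJ)/def2-SVP, PBE0-D3(BJ)/def2-TZVP//B3LYP-D3(BJ)/def2-SVP raises the barrier, counted from the reactant at its lowest located minimum, by 2.6 kcal/mol, both in electronic energy in the gas phase.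

What happens when we surround the molecule with a continuum? Going from the gas phase to a conductor-like polarizable continuum model of acetonitrile at B3LYP-D3(BJ)/def2-SVP, in electronic energy, lowers the barrier, counted from the reactant at its lowest located minimum, by 1.2 kcal/mol. In the same spirit, going from the gas phase to a conductor-like polarizable continuum model of toluene at B3LYP-D3(BJ)/def2-SVP, in electronic energy, moves the barrier, counted from the reactant at its lowest located minimum, by 0.6 kcal/mol, which counts as about the same. Our final entry here is that going from the gas phase to the SMD (solvation model based on density) continuum model of toluene at B3LYP-D3(BJ)/def2-SVP, in electronic energy, moves the barrier, counted from the reactant at its lowest located minimum, by 0.5 kcal/mol, which counts as about the same.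

Where does the step lead?

The path shows a reaction energy in electronic energy between the minima at the two ends of the path at B3LYP-D3(BJ)/def2-SVP in the gas phase that comes to -54.3 kcal/mol.

It also shows a reaction energy in electronic energy between the minima at the two ends of the path at ωB97M-V/def2-TZVP//B3LYP-D3(BJ)/def2-SVP in the gas phase that comes to -48.7 kcal/mol.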